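Both paths start from the same molecule, `O=[C:5]1[CH:2]=[CH:7][C@H:4]1c1ccncc1`. Its carbocycle has four atoms. C5 is the carbonyl carbon, C2 and C7 are joined by the ring double bond, and C4 carries one hydrogen and the pyridine ring, attached through the carbon opposite the ring nitrogen. Both paths also break the same bond, as the reaction drawn for one of them shows: `O=[C:5]1[CH:2]=[CH:7][C@H:4]1c1ccncc1>>O=[C:5]=[CH:2]/[CH:7]=[CH:4]\c1ccncc1`. C5-C4 breaks, the four-membered ring opens, and an open chain remains that runs from C5 through C2 and C7 to C4. No other bond is drawn as forming or breaking. Here by bond order is meant the Wiberg bond order in the IAO basis, at B3LYP-D3(BJ)/def2-SVP. In the drawn product, C5-C2 rises to a double bond, and C5 now stands between two double bonds, one to oxygen and one to C2. C7-C4 rises to a double bond as well, and C2-C7 drops to a single bond. C4 is a stereocentre in the reactant and an alkene carbon in each product. The pyridine ring stays intact throughout.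

The list of bonds is therefore identical for the two paths, and the fork lies in the name of the new alkene. The Z-alkene path ends at `O=C=C/C=C\c1ccncc1`, and the E-alkene path ends at `O=C=C/C=C/c1ccncc1`. Three questions are open. How long is the breaking bond at each saddle point? How high is each barrier? Where does each saddle point lie between its reactant and its product?

Along the Z-alkene path, the optimised saddle point has a C5-C4 distance of 2.15 Å at the Z-alkene transition state. The E-alkene path comes to a saddle point with a C5-C4 distance of 2.11 Å at the E-alkene transition state.

The next question concerns the heights of these two structures. In what comes now, energies are given in electronic energy at ωB97M-V/def2-TZVP//B3LYP-D3(BJ)/def2-SVP in the gas phase and a barrier is counted from the reactant at its lowest located minimum, unless something else is named. Set side by side, going from the Z-alkene path to the E-alkene path lowers the barrier in electronic energy above the reactant at its lowest located minimum at ωB97M-V/def2-TZVP//B3LYP-D3(BJ)/def2-SVP in the gas phase by 4.6 kcal/mol, from 27.7 kcal/mol to 23.1 kcal/mol. On these barriers, the E-alkene path is favoured over the Z-alkene path, of the paths computed.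

What distinguishes the two saddle points? The breaking bond is the one place to compare them directly: C5-C4 at the Z-alkene transition state, 2.15 Å, is longer than that bond at the E-alkene transition state, 2.11 Å. Their positions along the two paths can be compared as well: the Z-alkene transition state is late, while the E-alkene transition state is central.

Each path then ends at its own product, and the two open chains can be compared. The reaction energy in electronic energy between the reactant and the product, each at its lowest located minimum at ωB97M-V/def2-TZVP//B3LYP-D3(BJ)/def2-SVP in the gas phase on the E-alkene path, -6.2 kcal/mol, is lower than that on the Z-alkene path, -4.8 kcal/mol. For the geometry optimisations themselves, the barrier in electronic energy above the reactant at its lowest located minimum at B3LYP-D3(BJ)/def2-SVP in the gas phase on the Z-alkene path, 23.6 kcal/mol, is higher than that on the E-alkene path, 18.5 kcal/mol.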